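Both sides of this step keep every bond: a methylfuran on a carbonyl, that carbonyl on a ring nitrogen, and the nitrogen's ring fused to a thiophene that carries a nitrile and an amide link to a methylpyrazole.

`[O:7]=[C:5]([N:6]1[CH2:3]Cc2c([CH2:4]1)sc(NC(=O)c1cnn(C)c1)c2C#N)[c:1]1oc(c[cH:2]1)C`

The moving part is C5-N6, the bond from the carbonyl carbon to the ring nitrogen. The step is a turn around the bond from carbon to nitrogen in a tertiary amide. On N6 sit the two ring methylenes, C3 and C4, and on C5 sit O7 and the furan carbon C1. In the form it leaves C4 stands on the side of O7, and in the form it reaches C3 does. Energies and geometries rest on the neural network potential OrbMol v2.

The forecaster saw a note on the starting form, the drawing and the kind of step, and no number. The forecaster reasoned that the barrier mainly reflected the lost donation of the nitrogen lone pair into the carbonyl, and that nothing in the gas phase stabilised the polar planar form. The electron-rich furan on C5 seemed to compete with the nitrogen for that carbonyl, and it crowded the planar amide by sitting beside one ring methylene. Both effects pointed to a lower barrier, and the forecaster thought the saddle regained some furan-carbonyl conjugation once the nitrogen twisted out. The ring also appeared to let the nitrogen pyramidalise easily at the saddle. The forecaster judged the start marginally better, reasoning that the hydrogens on C4, beside the thiophene, were slightly more acidic and favoured contact with O7. With the lone pair perpendicular to the carbonyl system at the saddle, the forecaster pictured C5-N6 stretching to a single-bond value.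

Now the calculation, beginning with the bond that turns. C5-N6 runs from 1.36 Å through 1.44 Å in the transition structure to 1.37 Å. The forecast of 1.44 Å for the axis at the saddle point met the computed value. Next, look at how the ring nitrogen takes the turn. The angle sum at N6 moves from 359° through about 330° in the transition structure to 355°. The dihedral angle O7-C5-N6-C3 reads 61° in the transition state, against about 160° in the form it leaves and about 0° in the form it reaches. The torsion O7-C5-N6-C4 is about -10° in the form it leaves, -62° at the transition state and about -150° in the form it reaches. At the saddle point C4 and C3 straddle the carbonyl plane and lean toward O7. Just one of the two paths over the top was computed.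

The carbonyl and its furan take part as well. At the saddle point C5-O7 measures 1.21 Å; it is 1.22 Å in the form it leaves and 1.22 Å in the form it reaches. C5-C1 reads 1.46 Å at the saddle point, against 1.48 Å in the form it leaves and 1.48 Å in the form it reaches. A turn about C1-C5 comes with the motion. The tilt about C1-C5, counted from flat, goes from about 20° in the form it leaves to about 0° in the transition state and to about 20° in the form it reaches. OrbMol v2 approximates ωB97M-V with def2-TZVPD.

That leaves the energies. Counting starts at the starting form, with gas-phase electronic energy. The path holds a climb of 13.0 kcal/mol to the saddle point and a return barrier of 11.4 kcal/mol. One initial conformer stands behind the barrier. The guess for the barrier, 14.5 kcal/mol, was 1.5 kcal/mol too high. The second minimum sits 1.6 kcal/mol above the first. On the end minus the start the forecaster gave 0.2 kcal/mol, which is 1.4 kcal/mol too low.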